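`C/[N:6]=[C:5](\C(F)(F)F)[O:1][c:7]1ccccc1>>C[N:6]([C:5](C(F)(F)F)=[O:1])[c:7]1ccccc1`

`C/[N:6]=[C:5](\c1cc(F)cc(F)c1)[O:1][c:7]1ccccc1>>C[N:6]([C:5](c1cc(F)cc(F)c1)=[O:1])[c:7]1ccccc1`

The pair shown is made of two reactions of a single class: each time, from left to right as drawn, a Chapman rearrangement.

The single change between the two structures lies on C5: the trifluoromethyl member bears a trifluoromethyl group there, the 3,5-difluorophenyl member a 3,5-difluorophenyl group, joined through a ring carbon. On the left-hand side of each reaction stands one molecule, in which C5 is joined to N6 by a double bond and to O1 by a single bond; N6 carries a methyl group, and O1 links C5 to C7, a carbon of an unsubstituted phenyl ring. The right-hand side is again one molecule, built from the same atoms. Its new bond is C7-N6, which forms, and C7-O1 is lost. O1-C5 rises to a double bond, and C5-N6 drops to a single bond. On the right-hand side N6 binds three carbon atoms, the methyl carbon, C5 and C7, while O1 binds C5 alone. The varied group stands on C5 on both sides of both reactions. C5 is itself one of the atoms whose bonds change, and the group stands directly on it. From the group's attached carbon, O1 and N6 lie two bonds off and C7 three bonds off, on each side.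

Two reaction energies within 1.0 kcal/mol of each other are too close to call; otherwise the more negative one is named as the lower; either member's reaction energy is a difference between the reactant and the product, each at its lowest located minimum: right-hand side less left-hand side; reactants and products keep their gas-phase structures, and the solvent model is applied to these in a single-point calculation; the reaction energies compared are electronic ones, from the single level B3LYP-D3(BJ)/def2-SVP.

For the reaction energy in the gas phase the calculation returns -21.7 kcal/mol for the trifluoromethyl member and -22.4 kcal/mol for the 3,5-difluorophenyl member: too close to call, the difference being 0.7 kcal/mol.

The trifluoromethyl member has a reaction energy of -24.7 kcal/mol in a conductor-like polarizable continuum model of acetonitrile, the 3,5-difluorophenyl member one of -23.4 kcal/mol, so that the trifluoromethyl member lies 1.3 kcal/mol lower.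

The difference, the 3,5-difluorophenyl member's reaction energy less the trifluoromethyl member's, is what a formal exchange would cost or give: the 3,5-difluorophenyl member's reaction forwards together with the trifluoromethyl member's backwards.

The trifluoromethyl member's reaction energy shifts by -3.0 kcal/mol between the gas phase and the conductor-like model of acetonitrile; the 3,5-difluorophenyl member's shifts by -1.0 kcal/mol; the difference was -0.7 kcal/mol and becomes +1.3 kcal/mol: a change of 2.0 kcal/mol.

For 178 counted pairs from 132 reactions of the class, 0.3 kcal/mol is the median size of a difference's change, 1.3 kcal/mol that of a reaction energy's shift; in eight pairs out of ten the change is 0.9 kcal/mol or less; ranking is possible in the gas phase for 67 pairs: in the conductor-like model of acetonitrile the ranking comes out the same in 47, opposite in 1, too close to call in 19; this pair was itself counted for the class.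

If a pair is a new one of this class, carry the difference in the gas phase over unchanged; eight times out of ten the difference in the conductor-like model of acetonitrile lies within 0.9 kcal/mol of that; in 47 of the 67 ranked pairs the lower member stays the same; for a single reaction energy the median shift is 1.3 kcal/mol: at least twice a difference's 0.3 kcal/mol; whether the continuum model is right in itself, these counts do not say.

The rule, applied to this pair, misses by 2.0 kcal/mol, outside the 0.9 kcal/mol allowed; the call is too close in the gas phase; in the conductor-like model of acetonitrile the lower reaction energy belongs to the trifluoromethyl member.

How often such an estimate holds was counted on some computed cases of the class; for further cases it may hold less often.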